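In `CC(=O)/[CH:9]=[N+:8](\C)[CH2-:3].CN(C)[CH:7]=[CH2:6]>>CC(=O)[C@@H:9]1[N:8](C)[CH2:3][CH2:6][C@@H:7]1N(C)C` the bonds to be made are C9-C7 and C3-C6, and no pair of atoms bonded on the left side comes apart on the right. The step drawn here, read from left to right, is a 1,3-dipolar cycloaddition of an azomethine ylide to an alkene. The dipole, `[CH2-:3]/[N+:8](C)=[CH:9]/C(C)=O`, is drawn as an open chain with a positive formal charge on N8 and a negative formal charge on C3, a methylene end. Its carbon-nitrogen double bond runs from N8 to C9, and C9 bears an acetyl group and one hydrogen. The alkene, `[CH2:6]=[CH:7]N(C)C`, has C7 bearing the dimethylamino group and one hydrogen, and C6 as a second methylene end. The new bond C3-C6 joins the two methylene ends, and C9-C7 joins the carbon with the acetyl group to the carbon with the dimethylamino group. The product, `CC(=O)[C@H:9]1[C@@H:7](N(C)C)[CH2:6][CH2:3][N:8]1C`, is a single uncharged molecule with a five-membered ring made up of N8, C3, C6, C7 and C9. In it C7-C6 drops to a single bond, the carbon-nitrogen double bond of the dipole is drawn single, and N8 and C3 carry no formal charge. C9 and C7 are drawn as stereocentres with a defined configuration. The transition state of the step is endo, with dimethylamino as the reference group, and s-cis at the carbonyl group on C9. Everything here is at B3LYP-D3(BJ)/def2-SVP in the gas phase, the geometries and harmonic frequencies too; for both reaction energies the reactant side's energy is taken off the product side's: a difference between the separate, relaxed molecules of the two sides; the class is one in which two molecules become one. In electronic energy the reaction energy is -47.6 kcal/mol, with zero-point energy -42.9 kcal/mol: this step's correction comes to +4.7 kcal/mol. Zero-point energy is what vibrations hold even at absolute zero; one molecule made from two has more vibrations than the two had together. Across all classes, over 22,029 computed steps in which two molecules become one (none larger than 28 non-hydrogen atoms), the middle one of the corrections is +4.5 kcal/mol; four in five stay between +3.4 kcal/mol and +5.6 kcal/mol; where no class is known, add 4.5 kcal/mol to the electronic reaction energy and keep a margin of 1.1 kcal/mol. That margin comes from the classes counted, most of them cycloadditions, and holds less often outside them. +5.2 kcal/mol is the median correction of 449 counted steps of this one class; four in five of them lie from +4.6 kcal/mol to +6.3 kcal/mol; this step's own correction lies inside that range. With the class known, add 5.2 kcal/mol to a further step's electronic reaction energy to get the one with zero-point energy, with a margin of 1.1 kcal/mol (how far that range reaches from its median); the two margins come from how far the corrections scatter; the error of the level itself is in neither. Here the rule by the count of molecules yields -43.1 kcal/mol and the calculation -42.9 kcal/mol: a gap of 0.2 kcal/mol, inside that rule's margin of 1.1 kcal/mol. By the class's rule the estimate is -47.6 kcal/mol plus 5.2 kcal/mol, or -42.4 kcal/mol: a gap of 0.5 kcal/mol to the computed -42.9 kcal/mol, inside that rule's margin of 1.1 kcal/mol; on this step the rule by the count of molecules is the closer of the two.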